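`CO[c:7]1[cH:3][cH:6]o[cH:8]1.c1ccc([N:5]=[O:2])cc1`

The ring of atoms in which the bonds change has six members: C8, C7, C3 and C6 from the five-membered ring of the first reactant, and N5 and O2 from the second, in the reaction `CO[c:7]1[cH:3][cH:6]o[cH:8]1.c1ccc([N:5]=[O:2])cc1>>CO[C:7]1=[CH:3][C@@H:6]2O[C@H:8]1[N:5](c1ccccc1)[O:2]2`. As drawn, from left to right, this step is a hetero-Diels-Alder reaction of a diene with a heterodienophile. The methoxy group stands on C7, the phenyl group stands on N5, and the ring oxygen links C6 and C8. As drawn, two bonds form, C8-N5 and C6-O2, and these join the two molecules. C7-C3 rises to a double bond. C8-C7 and C3-C6 drop to single bonds. N5-O2 drops to a single bond. The transition state on this path is exo, with phenyl as the reference group.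

One saddle point lies between these two ends. How high does it stand? What becomes of that height when the energy is counted in another way, and which of the resulting numbers is meant by the barrier?

The discussion needs a convention at this point: unless something else is named, an energy here is an electronic energy at ωB97M-V/def2-TZVP on geometries from B3LYP-D3(BJ)/def2-SVP in the gas phase and a barrier is counted from the separated molecules. For this saddle point, the calculation gives a barrier that comes to 17.3 kcal/mol in electronic energy above the separated molecules at ωB97M-V/def2-TZVP//B3LYP-D3(BJ)/def2-SVP in the gas phase. Each further kind of energy starts from this base.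

Zero-point energy is the energy of vibration that every molecule keeps at absolute zero. Including that term yields a barrier that comes to 18.4 kcal/mol in electronic energy with zero-point energy above the separated molecules at ωB97M-V/def2-TZVP//B3LYP-D3(BJ)/def2-SVP in the gas phase. At B3LYP-D3(BJ)/def2-SVP in the gas phase, electronic energy with zero-point energy in place of electronic energy raises the barrier, counted from the separated molecules, by 1.1 kcal/mol.

Enthalpy is the next kind, and the saddle point then carries a barrier that comes to 17.9 kcal/mol in enthalpy above the separated molecules at ωB97M-V/def2-TZVP//B3LYP-D3(BJ)/def2-SVP in the gas phase. At B3LYP-D3(BJ)/def2-SVP in the gas phase, enthalpy in place of electronic energy moves the barrier, counted from the separated molecules, by 0.6 kcal/mol: the two values count as about the same.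

Free energy in the harmonic treatment comes next, with a barrier that comes to 31.5 kcal/mol in free energy (harmonic, 1 atm) above the separated molecules at ωB97M-V/def2-TZVP//B3LYP-D3(BJ)/def2-SVP in the gas phase. At B3LYP-D3(BJ)/def2-SVP in the gas phase, free energy (harmonic, 1 atm) in place of electronic energy raises the barrier, counted from the separated molecules, by 14.2 kcal/mol. The low modes can be handled differently, and that treatment gives a barrier that comes to 32.3 kcal/mol in free energy (low modes after Grimme, 1 atm) above the separated molecules at ωB97M-V/def2-TZVP//B3LYP-D3(BJ)/def2-SVP in the gas phase.

The standard state remains as the final choice. For the harmonic treatment, the change of standard state gives a barrier that comes to 29.6 kcal/mol in free energy (harmonic, 1 M) above the separated molecules at ωB97M-V/def2-TZVP//B3LYP-D3(BJ)/def2-SVP in the gas phase. For the treatment of the low modes, it gives a barrier that comes to 30.4 kcal/mol in free energy (low modes after Grimme, 1 M) above the separated molecules at ωB97M-V/def2-TZVP//B3LYP-D3(BJ)/def2-SVP in the gas phase.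

Where does the step lead? The path ends with a reaction energy of -7.3 kcal/mol in electronic energy between the minima at the two ends of the path at ωB97M-V/def2-TZVP//B3LYP-D3(BJ)/def2-SVP in the gas phase. A second value is a reaction energy of -0.1 kcal/mol in electronic energy between the minima at the two ends of the path at B3LYP-D3(BJ)/def2-SVP in the gas phase.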